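`C[C:3](C)=[N+:5]=[N-:8].CC(C)[C:7]#[C:6]C`

Let us start with what has to happen at the atoms. Two bonds have to be made, C3-C6 and N8-C7, and no bond is drawn as breaking completely. C3-N5 drops to a single bond, and C6-C7 is a triple bond on the left and a double bond on the right. Here is the step on the board: `C[C:3](C)=[N+:5]=[N-:8].CC(C)[C:7]#[C:6]C>>CC(C)[C:7]1=[C:6](C)[C:3](C)(C)[N:5]=[N:8]1`. The step drawn here, read from left to right, is a 1,3-dipolar cycloaddition of a diazo compound to an alkyne.

We read the left side atom by atom. C3 carries two methyl groups and is doubly bonded to N5. N5 bears the formal plus charge, and N8, at the terminus, bears the formal minus charge. In the partner, C6 carries a methyl group and C7 an isopropyl group, so the two alkyne carbons are different ends. The drawing pairs C3 with C6, the methyl-bearing carbon, and N8 with C7, the isopropyl-bearing carbon. Going round the ring of the product, we count C3, N5, N8, C7 and C6: five atoms. There, C3 keeps its two methyl groups and is singly bonded to N5 and to C6, C6 and C7 share the carbon-carbon double bond of the ring, and the formal charges are gone.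

We need to agree on our terms for what goes on the board next. The level is B3LYP-D3(BJ)/def2-SVP in the gas phase, the energies are given in electronic energy and a barrier is counted from the complex of the two partners, unless something else is named. Bond orders are Wiberg bond orders in the IAO basis and charges are IAO charges.

We now walk the path from the reactant end, with our eyes on C3 and C6 and on N8 and C7. Once 1% of the stretch of the path in which the bonds change lies behind, the electronic energy at B3LYP-D3(BJ)/def2-SVP in the gas phase has come to 10.8 kcal/mol above the complex of the two partners; C3-C6 measures 2.70 Å (bond order 0.05), N8-C7 measures 2.59 Å (0.06).

Where does the transition state lie? The transition state comes at 31% of the stretch of the path in which the bonds change. Judged by how far the bond changes have come at the transition state, 25% on average (under 40% early, over 60% late), the transition state is early; the per cent of the stretch says where it lies on the way, which is another measure.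

How high does it stand above our starting complex? The calculation arrives at a 17.6 kcal/mol barrier at B3LYP-D3(BJ)/def2-SVP in the gas phase, in electronic energy, above the complex of the two partners. Beside it we write an 18.8 kcal/mol barrier at ωB97M-V/def2-TZVP//B3LYP-D3(BJ)/def2-SVP in the gas phase, in electronic energy, above the complex of the two partners. The path runs in one stage.

Now we go on toward the ring, back at the same four atoms: C3 and C6, N8 and C7. Once 97% of the stretch of the path in which the bonds change lies behind, the electronic energy at B3LYP-D3(BJ)/def2-SVP in the gas phase has come to 34.9 kcal/mol below the complex of the two partners; C3-C6 measures 1.60 Å (bond order 0.95), N8-C7 measures 1.58 Å (0.96). From the point at 97% of that stretch the energy has 14.0 kcal/mol yet to fall to the minimum at the product end of the path. The whole step carries a -48.9 kcal/mol reaction energy at B3LYP-D3(BJ)/def2-SVP in the gas phase, in electronic energy, between the minima at the two ends of the path.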